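The groups are all there in the drawing: `C[C:4](=[CH2:9])[CH-:2][N+:8]#[C:6]c1ccc([N+](=O)[O-])cc1>>C[C:4]1=[CH:2][N:8]=[C:6](c2ccc([N+](=O)[O-])cc2)[CH2:9]1`. C6 holds a para-nitrophenyl ring and is triply bonded to N8, which bears a formal positive charge. Next to N8 stands C2, a carbon with one hydrogen and a formal negative charge. C2 is joined to C4, which holds a methyl group and is double-bonded to the methylene end, C9. The step drawn here, read from left to right, is a 1,5-electrocyclisation of a C-vinyl nitrile ylide.

One new bond is drawn: C6-C9 forms, and a five-membered ring closes through C2, C4, C9, C6 and N8. As drawn, C4-C9 drops to a single bond, C2-C4 rises to a double bond, and C6-N8 goes from triple to double. How close are C6 and C9 at the saddle point, and how much of the new bond exists there? What has happened to the neighbouring bonds by then? Does charge move on the two joining carbons? And how high is the climb?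

Bond orders are Wiberg bond orders in the IAO basis and charges are IAO charges. The optimised saddle point has C6-C9 measuring 2.46 Å at the transition state, and the new ring ends up with C6-C9 measuring 1.51 Å at the product end of the path. At the saddle point the calculation finds a C6-C9 bond order of 0.30 at the transition state, and C6-C9 stands at 25% of its change in bond order. The transition state is early, and the path runs in one stage.

Along the carbon chain, the saddle point has a C4-C9 bond order of 1.57 at the transition state and a C2-C4 bond order of 1.28. Around nitrogen it has a C6-N8 bond order of 1.86 and a C2-N8 bond order of 1.42.

Now the charges on the joining carbons. One end of the new bond starts with a charge of 0.04 e on C6 at the reactant end of the path and reaches a charge of 0.04 e on C6 at the transition state. The methylene end starts with a charge of -0.32 e on C9 at the reactant end of the path and reaches a charge of -0.33 e on C9 at the transition state.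

That leaves the energy. Energies are given in electronic energy at B3LYP-D3(BJ)/def2-SVP in the gas phase, unless something else is named, and a barrier is counted from the reactant at its lowest located minimum. The climb comes out as a barrier in electronic energy above the reactant at its lowest located minimum at B3LYP-D3(BJ)/def2-SVP in the gas phase that comes to 13.0 kcal/mol. The step ends with a -43.4 kcal/mol reaction energy in electronic energy between the separate, relaxed molecules of the two sides at B3LYP-D3(BJ)/def2-SVP in the gas phase. B3LYP-D3(BJ)/def2-SVP puts this step's reaction energy too high: on the same geometries ωB97M-V/def2-TZVP gives -52.3 kcal/mol.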